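Where along its path does the saddle point of this step lie, and how does that place stand among the steps of its class?

At the reactant end of the path, before any bond has started to change, the reaction stands as `C/[CH:7]=[CH:4]/C(=[OH+])/[CH:1]=[CH:8]/F>>C[C@H:7]1[CH+:4]C(O)=[CH:1][C@@H:8]1F`. The species on the left is the open-chain cation `C/[CH:7]=[CH:4]/C(=[OH+])/[CH:1]=[CH:8]/F`, a ketone protonated on oxygen, with the positive charge drawn on that oxygen. The species on the right is the cyclic cation `C[C@H:7]1[CH+:4]C(O)=[CH:1][C@@H:8]1F`, with the positive charge drawn on C4.

The step drawn here, read from left to right, is a Nazarov cyclisation.

In the reactant, the carbonyl carbon carries the protonated oxygen and two unsaturated arms. One arm runs through C4 to C7. C4 bears one hydrogen and is bonded to the carbonyl carbon, while C7 bears one hydrogen and a methyl group. The other arm runs through C1 to C8. C1 bears one hydrogen and is also bonded to the carbonyl carbon, while C8 bears one hydrogen and a fluorine atom. The methyl group and the fluorine atom therefore sit directly on the two outer carbons of the chain, and these are the two atoms that join.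

C7-C8 forms, a new bond between the carbon with the methyl group and the carbon with the fluorine atom. C7-C4 drops to a single bond, and C1-C8 drops to a single bond. No bond breaks in this step.

The five carbons of the chain, running from C7 through C4, the carbonyl carbon and C1 to C8, make up a five-membered ring in the product. There, C7 and C8 are neighbours, each still with its hydrogen and its substituent, and both are drawn with a defined configuration. C4 bears one hydrogen and the formal positive charge, and it stands between C7 and the carbon that carries oxygen. That carbon now holds a hydroxy group and is drawn with a double bond to C1.

Energies are electronic, at B3LYP-D3(BJ)/def2-SVP in the gas phase, counted from the minimum at the reactant end of the path; how far a bond has come means the share made of its change in Wiberg bond order between the path's two ends.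

The barrier comes to 23.3 kcal/mol, the reaction energy to +16.5 kcal/mol.

At the saddle point C7-C8 measures 1.95 Å (bond order 0.49).

The forming bond has come 53% of its way at the saddle point; the 134 steps of its class computed alike show a median of 40%, eight of ten between 33% and 50%: this step lies over the upper end of that span.

Up to a reaction energy of -5.8 kcal/mol, their median, these steps make up the half with the lower reaction energies, with saddle points at a median of 36%; the other half at 46%: in this class the bonds have come less far at the saddle points of the steps with the lower reaction energies; this step is of the half with the higher reaction energies.

Three classes computed alike, in the order of their median reaction energies, each with that median and with the median of how far the bonds have come at its saddle points: a 1,2-shift of hydrogen in a singlet carbene, 127 steps: -55.2 kcal/mol, 48%; a 1,3-dipolar cycloaddition of a nitrone to a nitrile, 57 steps: -16.6 kcal/mol, 40%; this step's class, 134 steps: -5.8 kcal/mol, 40%.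

In this step's class the bonds have come within 10 points of the class's median in eight of ten or more of the steps: so much to allow for on a next step of the class; less far the lower that next step's reaction energy.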